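Which bonds change when this pyrone meets this alkyne, and how high is the barrier?

Let us read the groups at the reacting atoms off the drawing: `CO[c:7]1[cH:1][cH:6][cH:9]c(=O)[o:5]1.CS[C:10]#[CH:8]>>CO[C@:7]12[CH:1]=[CH:6][C@H:9](C(=O)[O:5]1)[C:10](SC)=[CH:8]2`. The step drawn here, read from left to right, is a Diels-Alder reaction of a 2-pyrone with an alkyne.

The pyrone is a six-membered ring. C7 carries the methoxy group and is bonded to the ring oxygen O5 and to C1. Going on round the ring from C1, we meet C6 and then C9, and each of these three carbons bears one hydrogen. C9 is bonded to the carbonyl carbon of the ring, and that carbon is bonded in turn to O5. The two ring carbons that react, C7 and C9, are therefore linked on one side by C1 and C6, and on the other by O5 and the carbonyl carbon. The alkyne is short: C10 carries the methylthio group, C8 carries one hydrogen, and a triple bond joins them.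

Now the changes. Two bonds form, C9-C10 and C7-C8. C10, the alkyne carbon with the sulfur group, joins the ring carbon beside the carbonyl group, and C8 joins the ring carbon with the methoxy group. Within the alkyne, C10-C8 drops to a double bond. Within the pyrone, C9-C6 and C1-C7 each drop to a single bond, and C6-C1 rises to a double bond.

New in the product is a six-membered ring of carbon atoms alone: C7, C1, C6, C9, C10 and C8. C7 now bears the methoxy group, O5, C1 and C8, and C9 bears its hydrogen, C6, the carbonyl carbon and C10.

B3LYP-D3(BJ)/def2-SVP for energies, geometries and harmonic frequencies alike, ideal gases at 298.15 K and 1 atm each; in this class two molecules meet at the saddle point, and barriers count from the separated molecules. A Gibbs free energy of activation adds to the electronic barrier the changes in zero-point energy, thermal enthalpy and, times minus the temperature, entropy. 18.1 kcal/mol in electronic energy, 31.7 kcal/mol in free energy: a correction of +13.6 kcal/mol. By itself the entropy term is +13.6 kcal/mol: two molecules that moved freely are one unit at the saddle point, and that motion is now vibration. Over 157 counted reactions of the class: a median of +13.5 kcal/mol, +12.4 kcal/mol to +14.8 kcal/mol for four in five; here it lies inside that range. Adding 13.5 kcal/mol to the electronic barrier of each of these reactions gave the one in free energy to within 1.3 kcal/mol in at least four cases in five: the margin to keep. For this reaction the sum is 31.6 kcal/mol, the computed barrier 31.7 kcal/mol: a gap of 0.1 kcal/mol, inside the margin.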